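The forecaster could see no number of the calculation; it could see the drawn structures, the bonds that change, the level and the medium. What it had in front of it is this reaction: `C/[CH:9]=[CH:7]/[CH:6]=[CH2:2].C1CC([CH:3]=[O:5])C1>>C[C@@H:9]1[CH:7]=[CH:6][CH2:2][C@@H:3](C2CCC2)[O:5]1`.

The step drawn here, read from left to right, is a hetero-Diels-Alder reaction of a diene with a heterodienophile. Partner A is `[CH2:2]=[CH:6]/[CH:7]=[CH:9]/C`, which bears C2, C6, C7 and C9, and partner B is `[O:5]=[CH:3]C1CCC1`, which bears C3 and O5.

Reading the drawing, C2-C3 and C9-O5 are the two bonds that form, and they close a six-membered ring that holds O5. C6-C7 rises to a double bond, while C2-C6, C7-C9 and C3-O5 each drop to a single bond. C9 carries the methyl group and C3 carries the cyclobutyl group.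

Which of the two forming bonds should be the shorter at the transition state? The forecaster reasoned that the methyl group on C9 would raise the coefficient at C2. It expected C2 to be the more nucleophilic end of the diene and C3 to be the most electrophilic site of partner B. The forecaster expected C2-C3 to be clearly shorter than C9-O5. It argued that C9-O5 should stay long because it would join the less reactive terminus and involve an oxygen that should bond late.

How high should the barrier be? The forecaster judged that a simple aliphatic aldehyde would be a poor dienophile. It thought that one methyl group would activate the diene only mildly. It also reasoned, mistakenly, that the energy would include the cost of bringing two molecules into one, an entropic cost that appears in a free energy but not in the electronic energy forecast here. It concluded that the barrier should carry all three costs.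

Where on the path should the transition state lie? With one bond advanced and the other still long, it should sit around the middle.

What do the two forming bonds look like at the saddle point? The transition state on this path is exo, and its reacting atoms form a ring of six. The optimised structure carries a single imaginary frequency of 521i cm-1. The carbon-carbon contact stands at C2-C3 at 2.04 Å at the transition state. The forecast of 2.05 Å for C2-C3 is 0.01 Å longer than the calculated value and counts as a hit. Turning to the oxygen side, the calculation has C9-O5 at 2.05 Å. The forecast of 2.35 Å for C9-O5 is 0.30 Å longer than the calculated value. In the finished ring the same two bonds stand at C2-C3 at 1.53 Å at the product end of the path and C9-O5 at 1.42 Å.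

How high is the climb? What follows is electronic energy at ωB97M-V/def2-TZVP on geometries from B3LYP-D3(BJ)/def2-SVP in the gas phase, with each barrier counted from the separated molecules, wherever nothing else is named. What does the distortion of the partners cost? The electronic distortion energy of partner B at B3LYP-D3(BJ)/def2-SVP in the gas phase, 14.5 kcal/mol, is smaller than that of partner A, 26.1 kcal/mol. The 26.1 kcal/mol of electronic energy to distort partner A, the 14.5 kcal/mol of electronic energy to distort partner B and the electronic interaction energy of -22.0 kcal/mol between them add up to the barrier of 18.6 kcal/mol in electronic energy above the separated molecules at B3LYP-D3(BJ)/def2-SVP in the gas phase. Now to the climb itself: the calculation gives a 23.2 kcal/mol barrier at ωB97M-V/def2-TZVP//B3LYP-D3(BJ)/def2-SVP in the gas phase, in electronic energy, above the separated molecules. The blind forecast of 28.0 kcal/mol for the barrier in electronic energy above the separated molecules at ωB97M-V/def2-TZVP//B3LYP-D3(BJ)/def2-SVP in the gas phase lies 4.8 kcal/mol over the calculated value. Across the whole step lies a reaction energy of -28.1 kcal/mol at ωB97M-V/def2-TZVP//B3LYP-D3(BJ)/def2-SVP in the gas phase, in electronic energy, between the separate, relaxed molecules of the two sides.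

How far along the path is the saddle point? The bond orders are of Wiberg's kind, in the IAO basis and the charges are IAO charges, at B3LYP-D3(BJ)/def2-SVP. Of the forming bonds, the transition state has C2-C3 with a bond order of 0.47 at the transition state and C9-O5 with a bond order of 0.33. Among the bonds of partner A it has C6-C7 with a bond order of 1.44, C2-C6 with a bond order of 1.41 and C7-C9 with a bond order of 1.43. The carbonyl bond of partner B appears as C3-O5 with a bond order of 1.43. The carbonyl carbon goes from a charge of 0.27 e on C3 at the reactant end of the path to a charge of 0.17 e on C3 at the transition state. Its oxygen goes from a charge of -0.39 e on O5 at the reactant end of the path to a charge of -0.47 e on O5 at the transition state. Measured against the whole path, C2-C3 has made 48% of its change in bond order, and C9-O5 has made 34% of its change in bond order. The two forming bonds have made 41% of their change in bond order on average. The path runs in one stage. The blind forecast that the transition state would be central holds: the transition state is central.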